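Bonds to make, read off `CC(=O)[N-:7][N+:5](C)=[CH2:9].C[C:4]#[CH:1]>>CC(=O)[N:7]1[N:5](C)[CH2:9][CH:1]=[C:4]1C`: C9-C1 and N7-C4, and no bond breaks outright.

The step drawn here, read from left to right, is a 1,3-dipolar cycloaddition of an azomethine imine to an alkyne.

Left side, one partner: the azomethine imine `[CH2:9]=[N+:5](C)[N-:7]C(C)=O`, an open chain of C9, N5 and N7. C9 is a methylene end, double-bonded to N5. N5 carries a methyl group and the formal plus charge. N7 is bonded to N5, carries the formal minus charge, and holds an acetyl group through the carbonyl carbon. Left side, other partner: the alkyne `[CH:1]#[C:4]C`, propyne, whose triple bond is C1-C4. C1 carries one hydrogen and C4 carries a methyl group.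

Right side: one molecule, `CC(=O)[N:7]1[C:4](C)=[CH:1][CH2:9][N:5]1C`, a five-membered ring running N7, N5, C9, C1, C4 and back to N7, with no formal charges. The two ring nitrogens are neighbours. C9-N5 drops to a single bond. C1-C4 is a double bond on this side, the only one in the ring. N5 has three single bonds, to its methyl group, N7 and C9. N7 has three single bonds as well, to N5, C4 and the carbonyl carbon.

Reaction energies are differences between the separate, relaxed molecules of the two sides; electronic energies in the gas phase are used throughout; only the level of the energy changes: the geometries are those of B3LYP-D3(BJ)/def2-SVP.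

This step's reaction energy is -59.8 kcal/mol at M06-2X/def2-TZVP and -62.7 kcal/mol at ωB97M-V/def2-TZVP; that is a shift of -2.9 kcal/mol.

In this class, with 137 steps counted, the shift has a median of -3.2 kcal/mol, eight of ten from -4.0 kcal/mol to -2.5 kcal/mol; among those counted, this step lies inside that span.

For a further step of this class, take 3.2 kcal/mol off the value at M06-2X/def2-TZVP, and the result estimates its reaction energy at ωB97M-V/def2-TZVP, give or take 0.8 kcal/mol, as far as that span reaches from the median; the margin is on the shift between the two levels alone, not on how accurate either level is.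

On this step: -59.8 kcal/mol less 3.2 kcal/mol gives -63.0 kcal/mol, where ωB97M-V/def2-TZVP gives -62.7 kcal/mol, a gap of 0.3 kcal/mol, inside the margin.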